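`CC(=O)/[CH:6]=[N+:3](/C)[O-:9].O=[N+]([O-])[CH:4]=[CH2:7]>>CC(=O)[C@@H:6]1[N:3](C)[O:9][CH2:7][C@@H:4]1[N+](=O)[O-]`

`CC(=O)/[CH:6]=[N+:3](/C)[O-:9].N#CC[CH:4]=[CH2:7]>>CC(=O)[C@@H:6]1[N:3](C)[O:9][CH2:7][C@@H:4]1CC#N`

The two reactions drawn here belong to one class: read from left to right, each is a 1,3-dipolar cycloaddition of a nitrone to an alkene.

One group on the alkene separates the two structures: the nitro member has a nitro group on C4, and the cyanomethyl member has a cyanomethyl group on that same carbon, a methylene carrying a cyano group. The nitrone is identical in both members. In it, C6 is double-bonded to N3 and carries an acetyl group and one hydrogen, while N3 bears the formal positive charge, a methyl group and O9, which bears the formal negative charge. The alkene has C4 double-bonded to C7, a methylene end; it is nitroethene in the nitro member and allyl cyanide in the cyanomethyl member. Two bonds form in both reactions: C6-C4 and O9-C7. C6-N3 drops to a single bond, C4-C7 drops to a single bond, and no bond breaks as drawn. The changed group stands on C4, an atom that gains a bond. Each product is an isoxazolidine, a saturated five-membered ring running through O9, N3, C6, C4 and C7. In it, N3 and O9 carry no formal charge, N3 keeps its methyl group, C6 keeps its acetyl group, and C4 keeps the nitro or cyanomethyl group.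

Every barrier below is an electronic energy in the gas phase; for either member a barrier is the height above the separated molecules; no lower barrier is named where the two lie within 1.0 kcal/mol; one set of geometries, from B3LYP-D3(BJ)/def2-SVP, serves both levels. The members are compared by their exo transition states, and the endo ones are left out.

At B3LYP/def2-SVP the calculation gives 14.8 kcal/mol for the nitro member and 18.7 kcal/mol for the cyanomethyl member: the two lie 3.9 kcal/mol apart, and the nitro member has the lower barrier.

At B3LYP-D3(BJ)/def2-SVP the barrier is 5.8 kcal/mol for the nitro member and 9.6 kcal/mol for the cyanomethyl member; the nitro member's is the lower by 3.8 kcal/mol.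

Going from B3LYP/def2-SVP to B3LYP-D3(BJ)/def2-SVP, the barrier of the nitro member moves by -9.0 kcal/mol, that of the cyanomethyl member by -9.1 kcal/mol; the cyanomethyl member's barrier less the nitro member's makes a gap of +3.9 kcal/mol before the change and of +3.8 kcal/mol after, a move of 0.1 kcal/mol.

Among 161 counted pairs that 208 reactions of the class form, the same change of level moves a barrier by 8.5 kcal/mol in the median and a pair's gap by 0.6 kcal/mol, sizes without sign; eight of ten gaps move by 1.1 kcal/mol or less; of the 95 pairs whose gap is called at B3LYP/def2-SVP, the order at B3LYP-D3(BJ)/def2-SVP is the same in 84, the reverse in none and too close to call in 11; the count takes in this pair too.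

Where a further pair of the class comes in, the gap at B3LYP-D3(BJ)/def2-SVP is usually found within 1.1 kcal/mol of the gap at B3LYP/def2-SVP; the barriers themselves move at least twice as far: 8.5 kcal/mol in the median against 0.6 kcal/mol; these numbers leave aside how near either level comes to the truth.

This pair's own move of the gap, 0.1 kcal/mol, lies within the 1.1 kcal/mol that covers eight cases of ten; the order of the two holds, with the nitro member the lower at B3LYP/def2-SVP as at B3LYP-D3(BJ)/def2-SVP.

How often such an estimate holds was counted on some computed cases of the class; for further cases it may hold less often.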